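Start with what the forecaster had on the desk: the two structures, the bonds that change, the level, the medium and the question. It had no number of the calculation. You now stand in the same place, so look at the reaction as drawn: `CN(C)C(=O)[CH:5]=[N+:9]=[N-:3].FC(F)[C:2]#[CH:6]>>CN(C)C(=O)[C@H:5]1[N:9]=[N:3][CH:6]=[C:2]1C(F)F`.

As drawn, from left to right, this step is a 1,3-dipolar cycloaddition of a diazo compound to an alkyne.

Partner A is `CN(C)C(=O)[CH:5]=[N+:9]=[N-:3]`, which bears N3, C5 and N9, and partner B is `[CH:6]#[C:2]C(F)F`, which bears C2 and C6.

Now read the structures with me. What hangs on C5? A hydrogen and the carbonyl carbon of the dimethylamide group, and C5 is joined through N9 to the terminal nitrogen N3. And on the other partner? C2 carries the difluoromethyl group, and C6 is the alkyne end that carries the hydrogen. Which bonds have to form? Two new ones, C5-C2 and N3-C6, and they close a five-membered ring made of C5, N9, N3, C6 and C2. As drawn, C5-N9 drops to a single bond, and the triple bond C2-C6 is left as a double bond in the ring.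

What could you reason from that alone? Follow the forecaster, one question at a time. First, the height of the barrier. The forecaster reasoned that the dimethylamide group would draw electron density from C5 and temper its nucleophilicity. It reasoned that the difluoromethyl group would lower the empty orbitals of the alkyne. It concluded that these two groups on opposite partners would keep the frontier orbital gap moderate, and it judged the barrier from that gap.

Second, the lengths at the transition state. The forecaster reasoned that C5 would be the more reactive end of the dipole and, probably mistakenly, that C2 would be the more electron-poor site (a fluoroalkyl group usually makes the far alkyne carbon, here C6, the electrophilic end). It concluded that N3-C6 would be clearly longer than C5-C2 at the transition state.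

Third, the place of the transition state along the path. The forecaster reasoned that two sigma bonds would form at the cost of a pi bond and a weak dipole. It concluded that the ring closure would be strongly exothermic and that the transition state would sit early on the path.

Now open the calculation. What does the saddle point look like? It has a single imaginary frequency of 459i cm-1, and the path runs in one stage. Its structure is s-trans: the oxygen of the carbonyl group on C5 lies on the side of its bond to C5 away from the double bond C5-N9.

Take the new carbon-carbon bond. The calculation has C5-C2 measuring 1.49 Å at the product end of the path and C5-C2 measuring 2.25 Å at the transition state. The forecast of 2.25 Å for C5-C2 was exactly right, which counts as a hit.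

The new nitrogen-carbon bond comes next, with N3-C6 measuring 1.43 Å at the product end of the path and N3-C6 measuring 2.24 Å at the transition state. The forecast of 2.55 Å for N3-C6 was 0.31 Å too long.

How far have the bonds come at that point? You need the convention for that answer. The bond orders are of Wiberg's kind, in the IAO basis and the charges are IAO charges, at B3LYP-D3(BJ)/def2-SVP. The saddle point shows a bond order of 0.29 for C5-C2 at the transition state and a bond order of 0.29 for N3-C6. In the rest of the ring it shows a bond order of 1.28 for C5-N9, a bond order of 2.54 for C2-C6 and a bond order of 2.28 for N9-N3. C5-C2 has covered 29% of the way to its product bond order, and N3-C6 has covered 26% of the way to its product bond order. The two forming bonds have made 28% of their change in bond order on average. The blind forecast that the transition state would be early holds: this is an early transition state.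

What about the balance between the two new bonds? The computed structure has a synchronicity of 0.95 at the transition state, and C5-C2 and N3-C6 are about equally far along at the transition state. In the motion across the saddle, of the stretching of the two forming bonds in the imaginary mode, C5-C2 makes up 57%.

And the charge? Partner A has given up 0.10 e of charge at the transition state, and partner B has taken up 0.10 e of charge at the transition state.

That leaves the energy, and here the ground rules matter. The level is ωB97M-V/def2-TZVP//B3LYP-D3(BJ)/def2-SVP in the gas phase, the energies are given in enthalpy and a barrier is counted from the separated molecules, unless something else is named. Over the whole step, the calculation gives a reaction energy of -52.4 kcal/mol in enthalpy between the separate, relaxed molecules of the two sides at ωB97M-V/def2-TZVP//B3LYP-D3(BJ)/def2-SVP in the gas phase.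

What does it cost to reach the saddle point? Split the cost between the partners. The electronic distortion energy of partner B at B3LYP-D3(BJ)/def2-SVP in the gas phase, 10.1 kcal/mol, is smaller than that of partner A, 22.1 kcal/mol. The 22.1 kcal/mol of electronic energy to distort partner A, the 10.1 kcal/mol of electronic energy to distort partner B and the electronic interaction energy of -20.4 kcal/mol between them add up to the barrier of 11.8 kcal/mol in electronic energy above the separated molecules at B3LYP-D3(BJ)/def2-SVP in the gas phase.

How high is the barrier, then? Look across the methods. One set of structures, the saddle point and the minima on both sides as optimised at B3LYP-D3(BJ)/def2-SVP, gives a barrier in enthalpy above the separated molecules in the gas phase of 12.3 kcal/mol at B3LYP-D3(BJ)/def2-SVP, 15.1 kcal/mol at M06-2X/6-31G(d), 12.0 kcal/mol at PBE0-D3(BJ)/def2-SVP, 18.2 kcal/mol at ωB97X-D/6-311+G(d,p) and 18.2 kcal/mol at ωB97M-V/def2-TZVP. The value to carry forward is an 18.2 kcal/mol barrier in enthalpy above the separated molecules at ωB97M-V/def2-TZVP//B3LYP-D3(BJ)/def2-SVP in the gas phase. The blind forecast of 17.0 kcal/mol for the barrier in enthalpy above the separated molecules at ωB97M-V/def2-TZVP//B3LYP-D3(BJ)/def2-SVP in the gas phase was 1.2 kcal/mol too low, which counts as a hit.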